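Read the groups on and next to the reacting atoms straight off the drawing: `CC(=O)[C:4](C)=[N+:5]=[N-:6].N#CC[N:1]=[CH2:9]>>CC(=O)[C@@:4]1(C)[N:5]=[N:6][N:1](CC#N)[CH2:9]1`. As drawn, from left to right, this step is a 1,3-dipolar cycloaddition of a diazo compound to an imine.

What sits on the diazo carbon? C4 carries a methyl group and an acetyl group, with the carbonyl carbon of the acetyl group bonded directly to C4. From C4 the diazo unit runs on to N5, which has the formal positive charge, and ends at N6, which has the formal negative charge. And the partner? The imine has a bare methylene end: C9 carries two hydrogens and no other group. Its nitrogen, N1, carries a cyanomethyl group, and a methylene carbon links the cyano group to N1. You can see that the acetyl group, the methyl group and the cyano group all stand outside the bonds that change.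

Which bonds change, then? Two bonds form. C4-C9 joins the diazo carbon to the methylene end of the imine, and N6-N1 joins the end nitrogen of the diazo unit to the imine nitrogen. C4-N5 drops to a single bond, and C9-N1 drops to a single bond. N5-N6 is drawn as a double bond on both sides of the arrow. At the saddle point, where the acetyl carbonyl group is s-trans to the C4-N5 bond, C4, N5, N6, N1 and C9 form a ring of five atoms.

What is new in the product? It has a five-membered ring with three nitrogens in a row, and the formal charges are gone. C4 now bears the methyl group, the acetyl group, N5 and C9, while N1 bears the cyanomethyl group, N6 and C9.

The geometries come from B3LYP-D3(BJ)/def2-SVP; the barriers, electronic energies in the gas phase, count from the separated molecules. At B3LYP-D3(BJ)/def2-SVP this step's barrier is 13.6 kcal/mol, at B3LYP-D3(BJ)/def2-TZVP 17.3 kcal/mol: a move by +3.7 kcal/mol. Among the 46 steps of its class computed alike the median move is +3.2 kcal/mol; between +2.3 kcal/mol and +4.9 kcal/mol lie eight of ten: this step lies inside that span. The barrier at B3LYP-D3(BJ)/def2-SVP with the class's median added came within 1.7 kcal/mol of the barrier at B3LYP-D3(BJ)/def2-TZVP in eight of ten or more of these steps: allow for as much on a next step of the class. For this step the sum is 16.8 kcal/mol and the barrier at B3LYP-D3(BJ)/def2-TZVP 17.3 kcal/mol: 0.5 kcal/mol apart, within the allowance; with nothing added the two barriers lie 3.7 kcal/mol apart; this step is itself among the 46 steps counted.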